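The question is how high the barrier of the step `O=C(c1ccco1)[CH:10]=[CH2:9].FC(F)(F)[C:1](=[O:3])[O:7][OH:2]>>O=C(c1ccco1)[C@H:10]1[CH2:9][O:2]1.FC(F)(F)[C:1]([OH:3])=[O:7]` stands and what its transition state looks like.

The forecaster reasoned at first sight that the trifluoromethyl group should make the peracid strongly electrophilic and should weaken O2-O7, which would lower the barrier. It reasoned that the furyl ketone should drain electron density from the double bond and that this alkene would be a poor nucleophile toward the electrophilic oxygen. The forecaster expected a barrier above that of an electron-rich alkene with this peracid. The forecaster expected the bond to the terminal carbon C9 to form somewhat more than C10-O2 at the carbonyl-bearing carbon, which should leave the C10-O2 distance fairly long. It reasoned that the proton transfer should lag the oxygen transfer and that H2 should still sit largely on O2 at the saddle point, which would leave H2-O3 long. The forecaster judged the peracid highly reactive and the step exothermic, and it concluded that the transition state should be early.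

As drawn, from left to right, this step is an epoxidation of an alkene by a peracid (the Prilezhaev reaction).

Partner A is `[CH2:9]=[CH:10]C(=O)c1ccco1`, which bears C9 and C10, and partner B is `[O:3]=[C:1]([O:7][OH:2])C(F)(F)F`, which bears C1, O2, O3, H2 and O7. C9 is the terminal methylene end of the double bond, and C10 carries the ketone carbonyl attached to the furan ring. C1 bears the trifluoromethyl group, the carbonyl oxygen O3 and O7, and O7 is joined to O2, which carries H2. As drawn, C9-O2, C10-O2 and H2-O3 form while O2-H2 and O2-O7 break. In the epoxide product O2 bridges C9 and C10, and in the acid the former H2 stands on O3.

What does the path look like? Along the path the bonds change in one stage. The shape of the transition state is s-cis: the non-reacting carbonyl group on C10 has its oxygen on the same side of its bond to C10 as the double bond C9-C10.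

Start at the oxygen atom that moves: the finished ring has C9-O2 measuring 1.43 Å at the product end of the path and C10-O2 measuring 1.44 Å. The saddle point itself has C9-O2 measuring 2.00 Å at the transition state and C10-O2 measuring 2.17 Å. On the contact at C10, the forecast of 2.05 Å for C10-O2 was 0.12 Å too short, which counts as a hit.

The proton is the next question. H2 starts on O2 with O2-H2 measuring 0.99 Å at the reactant end of the path, and the saddle point has O2-H2 measuring 1.00 Å at the transition state. On O3 the proton ends up with H2-O3 measuring 1.01 Å at the product end of the path, and at the saddle point this contact shows H2-O3 measuring 1.71 Å at the transition state. The forecast of 1.50 Å for H2-O3 was 0.21 Å too short.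

The oxygen-oxygen bond has O2-O7 measuring 1.42 Å at the reactant end of the path and O2-O7 measuring 1.81 Å at the transition state.

For the extent of each change, the charges are IAO charges and the bond orders are of Wiberg's kind, in the IAO basis, at B3LYP-D3(BJ)/def2-SVP. C9-O2 has covered 37% of the way to its product bond order at the transition state, and C10-O2 has covered 28% of the way to its product bond order. On the hydrogen side, H2-O3 has covered 11% of the way to its product bond order, and O2-H2 has covered 9% of the way to its product bond order. Along the path H2-O3 and O2-H2 change together. For the oxygen-oxygen bond, O2-O7 has covered 45% of the way to its product bond order at the transition state, and along the path O2-H2 lags behind O2-O7. On average the several forming and breaking bonds stand at 26% of their change in bond order at the transition state, and the bonds show a synchronicity of 0.69 at the transition state. The blind forecast that the transition state would be early holds: this is an early transition state.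

Where does the charge go? Partner A has given up 0.29 e of charge at the transition state, and partner B has taken up 0.29 e of charge at the transition state. O7 carries -0.13 e on O7 at the reactant end of the path and then -0.30 e on O7 at the transition state. C9 carries -0.23 e on C9 at the reactant end of the path and then -0.13 e on C9 at the transition state.

Now the frontier orbitals of the two partners. The calculation places the HOMO of partner A at -6.8 eV at B3LYP-D3(BJ)/def2-SVP and the LUMO of partner B at -1.7 eV at B3LYP-D3(BJ)/def2-SVP. The gap from the HOMO of partner B to the LUMO of partner A at B3LYP-D3(BJ)/def2-SVP, 6.6 eV, is larger than the gap from the HOMO of partner A to the LUMO of partner B at B3LYP-D3(BJ)/def2-SVP, 5.1 eV.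

For the energies that remain, the setting, unless another is named: electronic energy, ωB97M-V/def2-TZVP//B3LYP-D3(BJ)/def2-SVP, the gas phase, with a barrier measured from the complex of the two partners. The cost of reaching the saddle-point shapes comes first. The electronic distortion energy of partner A at B3LYP-D3(BJ)/def2-SVP in the gas phase, 1.4 kcal/mol, is smaller than that of partner B, 23.7 kcal/mol. Against that cost stands an electronic interaction energy of -14.9 kcal/mol between the two distorted partners at the transition state at B3LYP-D3(BJ)/def2-SVP in the gas phase. For the step as a whole, the calculation has a reaction energy of -55.6 kcal/mol at ωB97M-V/def2-TZVP//B3LYP-D3(BJ)/def2-SVP in the gas phase, in electronic energy, between the minima at the two ends of the path.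

Last comes the barrier. On the geometries optimised at B3LYP-D3(BJ)/def2-SVP, the saddle point's and those of the minima on both sides, the barrier in electronic energy above the complex of the two partners in the gas phase comes to 19.1 kcal/mol at B3LYP-D3(BJ)/def2-SVP, 14.5 kcal/mol at B3LYP/6-31G(d), 18.7 kcal/mol at PBE0-D3(BJ)/def2-TZVP, 23.7 kcal/mol at ωB97X-D/6-311+G(d,p) and 26.7 kcal/mol at ωB97M-V/def2-TZVP. The blind forecast of 17.0 kcal/mol for the barrier in electronic energy above the complex of the two partners at ωB97M-V/def2-TZVP//B3LYP-D3(BJ)/def2-SVP in the gas phase was 9.7 kcal/mol too low.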